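The forecaster saw the structures, the bonds that change, the level, the medium and what was asked, and it saw no number of the calculation. Anyone sizing up a reaction before running it begins with the drawing, and this is the drawing: `O=Cc1cccc([C:7]#[N+:1][S-:6])c1.Br[C:2]#[CH:3]>>O=Cc1cccc(-[c:7]2[n:1][s:6][cH:3][c:2]2Br)c1`. The step drawn here, read from left to right, is a 1,3-dipolar cycloaddition of a nitrile sulfide to an alkyne. Partner A is `O=Cc1cccc([C:7]#[N+:1][S-:6])c1`, which bears N1, S6 and C7, and partner B is `[CH:3]#[C:2]Br`, which bears C2 and C3.

Partner A is a benzene ring with two groups meta to each other: a formyl group and the chain of C7, N1 and S6. In the drawing a triple bond joins C7 to N1, N1 carries a plus charge and S6 carries a minus charge. Partner B is a small alkyne with bromine on C2 and hydrogen on C3. The bonds that must form are C7-C2 and S6-C3. The product keeps the formyl group untouched and gains a five-membered ring of sulfur, nitrogen and three carbons, with bromine on one ring carbon and the benzene ring on another.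

What would a chemist make of this from the structures alone? The forecaster judged that the barrier would come from bending the linear dipole and the linear alkyne toward their ring shapes, set against the orbital interaction between them. It reasoned that the aryl ring with its formyl group would stabilise the dipole and raise the barrier somewhat. The forecaster thought that such a dipole would be reactive and that closing the ring would release much energy; it concluded that the transition state should lie early with long forming bonds. It argued that the larger radius of sulfur should leave S6-C3 the longer of the two forming bonds.

Turning to the calculation, unless something else is named, an energy here is an electronic energy at ωB97M-V/def2-TZVP on geometries from B3LYP-D3(BJ)/def2-SVP in the gas phase, and a barrier is counted from the separated molecules. How high is the climb? Keeping the structures of the saddle point and of the minima on both sides as B3LYP-D3(BJ)/def2-SVP gave them, the barrier in electronic energy above the separated molecules in the gas phase is 7.2 kcal/mol at B3LYP-D3(BJ)/def2-SVP, 7.1 kcal/mol at PBE0-D3(BJ)/def2-SVP, 8.7 kcal/mol at PBE0-D3(BJ)/def2-TZVP, 11.1 kcal/mol at ωB97X-D/def2-SVP and 10.7 kcal/mol at ωB97M-V/def2-TZVP. The blind forecast of 15.0 kcal/mol for the barrier in electronic energy above the separated molecules at ωB97M-V/def2-TZVP//B3LYP-D3(BJ)/def2-SVP in the gas phase lies 4.3 kcal/mol over the calculated value. Across the whole step the calculation gives a reaction energy of -91.5 kcal/mol in electronic energy between the separate, relaxed molecules of the two sides at ωB97M-V/def2-TZVP//B3LYP-D3(BJ)/def2-SVP in the gas phase.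

A continuum medium comes next. Going from the gas phase to the SMD (solvation model based on density) continuum model of toluene at B3LYP-D3(BJ)/def2-SVP, in electronic energy, raises the barrier, counted from the separated molecules, by 1.8 kcal/mol. Going from the gas phase to the SMD (solvation model based on density) continuum model of acetonitrile at B3LYP-D3(BJ)/def2-SVP, in electronic energy, raises the barrier, counted from the separated molecules, by 2.4 kcal/mol.

Now set the frontier orbitals of the two partners against each other. The gap from the HOMO of partner A to the LUMO of partner B at B3LYP-D3(BJ)/def2-SVP, 6.0 eV, is larger than the gap from the HOMO of partner B to the LUMO of partner A at B3LYP-D3(BJ)/def2-SVP, 4.8 eV. What does each partner pay to reach its geometry at the saddle point? The electronic distortion energy of partner B at B3LYP-D3(BJ)/def2-SVP in the gas phase, 10.6 kcal/mol, is smaller than that of partner A, 11.7 kcal/mol. The other side of the ledger is an electronic interaction energy of -15.0 kcal/mol between the two distorted partners at the transition state at B3LYP-D3(BJ)/def2-SVP in the gas phase.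

Now the saddle point itself, the structure a chemist would want to hold in a hand. The optimised structure has a single imaginary frequency of 378i cm-1. Its geometry has C7-C2 at 2.39 Å at the transition state. The forecast of 2.25 Å for C7-C2 is 0.14 Å shorter than the calculated value and counts as a hit. The sulfur side has S6-C3 at 2.68 Å. The forecast of 2.50 Å for S6-C3 is 0.18 Å shorter than the calculated value. For scale, the new ring has C7-C2 at 1.45 Å at the product end of the path and S6-C3 at 1.72 Å.

How far along is the structure in terms of bonding? Bond orders are Wiberg bond orders in the IAO basis and charges are IAO charges, at B3LYP-D3(BJ)/def2-SVP. Partner A has given up 0.10 e of charge at the transition state, and partner B has taken up 0.10 e of charge at the transition state. The old multiple bonds carry a bond order of 2.19 for C7-N1 at the transition state and a bond order of 2.59 for C2-C3. The new bonds carry a bond order of 0.20 for C7-C2 and a bond order of 0.25 for S6-C3. C7-C2 has covered 17% of the way to its product bond order, and S6-C3 has covered 20% of the way to its product bond order. On average the two forming bonds stand at 18% of their change in bond order. The blind forecast that the transition state would be early holds: the transition state is early.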